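Seeing a diazo compound drawn next to an alkene, the forecaster thought of a ring closure in which nothing falls apart. To fix the names: partner A is `CC[CH:3]=[N+:9]=[N-:6]`, which bears C3, N6 and N9, and partner B is `[CH2:5]=[C:2](C)C`, which bears C2 and C5. On the drawing, C3 carries an ethyl group and a hydrogen, and N6 is the outer nitrogen of the diazo unit. C2 carries two methyl groups, and C5 is the plain methylene end of the alkene. In the product `CC[C@H:3]1[N:9]=[N:6][CH2:5][C:2]1(C)C` C3-C2 forms and N6-C5 forms, and a five-membered ring results in which C2 has four carbon neighbours.

The forecaster reasoned that no bond is given up entirely, only double bonds traded for single ones and a nitrogen-nitrogen double bond. It reasoned that such a trade should release a good deal of energy, so the saddle point should come early, with both new bonds still long. For the two lengths the forecaster argued from what sits on the carbons. C3, with its ethyl group, would have to approach the alkene carbon that bears both methyl groups, and the forecaster expected this to keep C3-C2 long at the saddle point. The forecaster thought that the same demand should push the barrier above what an unsubstituted pair would need. For the other bond, it reasoned that the two methyl groups could support positive character on C2, so the contact between the outer nitrogen and the methylene end should be the stronger one. N6-C5 was therefore expected to be the shorter of the two new bonds.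

Now to the computed saddle point, where the reacting atoms form a ring of five atoms. The carbon-carbon contact comes first in this reading: the optimised structure has a C3-C2 distance of 2.29 Å at the transition state. The forecast of 2.45 Å for C3-C2 is 0.16 Å longer than the calculated value. For scale, the finished bond shows a C3-C2 distance of 1.56 Å at the product end of the path. On the nitrogen side the same structure has an N6-C5 distance of 2.24 Å at the transition state, and there the forecast of 2.15 Å for N6-C5 is 0.09 Å shorter than the calculated value and counts as a hit. That bond ends as an N6-C5 distance of 1.48 Å at the product end of the path.

How much bonding do these distances carry? A word on the measures used: the bond orders are of Wiberg's kind, in the IAO basis and the charges are IAO charges, at B3LYP-D3(BJ)/def2-SVP. By that count, the bond order of C3-C2 at the transition state, 0.34, and that of N6-C5, 0.33, are about the same. The alkene bond stands at a C2-C5 bond order of 1.55 at the transition state, and the diazo unit shows a C3-N9 bond order of 1.26 and an N9-N6 bond order of 2.26. As a share of the whole change, on average the two forming bonds stand at 34% of their change in bond order. On the question of where the saddle point sits along the way, the blind forecast that the transition state would be early holds: this is an early transition state.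

The motion across the top is marked by a single imaginary frequency of 443i cm-1, and of the stretching of the two forming bonds in the imaginary mode, C3-C2 makes up 56%. Over the whole route, along the path C3-C2 and N6-C5 change together. Charge moves as well: partner A has given up 0.06 e of charge at the transition state.

What does it cost to get there? For everything in energy units, the level is ωB97M-V/def2-TZVP//B3LYP-D3(BJ)/def2-SVP in the gas phase and the energies are given in electronic energy with zero-point energy, unless something else is named; a barrier is counted from the separated molecules. Both molecules have to be bent out of their resting shapes, and the electronic distortion energy of partner A at B3LYP-D3(BJ)/def2-SVP in the gas phase, 19.3 kcal/mol, is larger than that of partner B, 10.2 kcal/mol. Against that cost stands an electronic interaction energy of -15.0 kcal/mol between the two distorted partners at the transition state at B3LYP-D3(BJ)/def2-SVP in the gas phase. The ring closure itself comes with a reaction energy in electronic energy with zero-point energy between the separate, relaxed molecules of the two sides at ωB97M-V/def2-TZVP//B3LYP-D3(BJ)/def2-SVP in the gas phase that comes to -33.8 kcal/mol. The climb that a chemist cares about comes out as a 20.0 kcal/mol barrier in electronic energy with zero-point energy above the separated molecules at ωB97M-V/def2-TZVP//B3LYP-D3(BJ)/def2-SVP in the gas phase. The blind forecast of 21.0 kcal/mol for the barrier in electronic energy with zero-point energy above the separated molecules at ωB97M-V/def2-TZVP//B3LYP-D3(BJ)/def2-SVP in the gas phase lies 1.0 kcal/mol over the calculated value and counts as a hit.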